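Two reactions stand side by side: `CC(C)[C:7]([O:6][CH2:1][CH:3]=[CH2:4])=[S:5]>>CC(C)[C:7](=[O:6])[S:5][CH2:4][CH:3]=[CH2:1]` and `FC(F)(F)[C:7]([O:6][CH2:1][CH:3]=[CH2:4])=[S:5]>>FC(F)(F)[C:7](=[O:6])[S:5][CH2:4][CH:3]=[CH2:1]`. One class holds both reactions shown: taken from left to right as drawn, either one is a [3,3] rearrangement of an O-allylic thiono compound to the S-allylic thiolo compound, drawn as one step.

The six labelled atoms and every change among them are common to both reactions, so one account of those changes serves for the two. On the left-hand side of each reaction stands a thiono compound, its allyl chain held on O6 through C1. On the right-hand side stands a thiolo compound, its allyl chain held on S5 through C4. The right-hand side has a new bond, S5-C4, which the left-hand side lacks, and O6-C1 is lost. C7-O6 rises to a double bond and S5-C7 drops to a single bond. Within the chain, C1-C3 rises to a double bond and C3-C4 drops to a single bond. The one group changed from one member to the other stands on C7: an isopropyl group in the isopropyl member, a trifluoromethyl group in the trifluoromethyl member. On each side it sits directly on C7, an atom whose bonds change. The carbon by which it is attached lies two bonds from S5 and from O6, and three bonds from C1 on the left-hand side and from C4 on the right-hand side.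

The reaction energies compared are electronic ones, from the single level B3LYP-D3(BJ)/def2-SVP; both reaction energies are defined alike: the difference between the reactant and the product, each at its lowest located minimum, with the left-hand side subtracted; lower means further towards the negative; at 1.0 kcal/mol or less apart, two reaction energies are too close to call; the same structures, those optimised in the gas phase, are used in both media. Taken in the gas phase, the reaction energy is -12.3 kcal/mol in the isopropyl member's case and -11.4 kcal/mol in the trifluoromethyl member's; with a difference of 0.9 kcal/mol no lower member is named. The isopropyl member's reaction energy in a conductor-like polarizable continuum model of toluene amounts to -12.6 kcal/mol, the trifluoromethyl member's to -11.4 kcal/mol, so that the isopropyl member lies 1.2 kcal/mol lower. On paper, the trifluoromethyl member's reaction forwards and the isopropyl member's backwards add up to an exchange, whose energy is the trifluoromethyl member's reaction energy less the isopropyl member's. The shifts from the gas phase to the conductor-like model of toluene are -0.3 kcal/mol (the isopropyl member) and 0.0 kcal/mol (the trifluoromethyl member); the difference between the two changes by 0.3 kcal/mol, from +0.9 kcal/mol to +1.2 kcal/mol. In this class, where 143 pairs of 121 reactions are counted, one reaction energy shifts by 0.2 kcal/mol and a pair's difference by 0.2 kcal/mol (median sizes); in eight pairs out of ten the difference changes by 0.3 kcal/mol at most; ranking is possible in the gas phase for 64 pairs: in the conductor-like model of toluene the ranking comes out the same in 57, opposite in none, too close to call in 7; the pairs counted for the class include this pair. For one more pair from the class, the difference in the gas phase is kept as the estimate in the conductor-like model of toluene, with 0.3 kcal/mol either way covering eight cases out of ten; in 57 of the 64 ranked pairs the lower member stays the same; for a single reaction energy the median shift, 0.2 kcal/mol, is not above the 0.2 kcal/mol by which a difference changes; the accuracy of the continuum model is not what these counts test. This pair: a change of 0.3 kcal/mol in the difference, within the 0.3 kcal/mol that covers eight pairs in ten; in the gas phase no lower member can be named, while in the conductor-like model of toluene the isopropyl member lies lower.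

How often such an estimate holds was counted on some computed cases of the class; for further cases it may hold less often.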